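Look at the drawing with me and read it from left to right: `COC(=O)[c:9]1c(=O)o[cH:4][cH:2][cH:7]1.C[C:3](F)=[CH2:8]>>COC(=O)[C@@:9]12C(=O)O[C@@H:4]([CH:2]=[CH:7]1)[CH2:8][C@@:3]2(C)F`. On the pyrone ring, C9 carries the ester group and is bonded to the lactone carbonyl carbon. At the other end of the reacting stretch of that ring, C4 carries one hydrogen and is bonded to the ring oxygen. On the alkene, C8 is a methylene end, while C3 carries a methyl group and a fluorine.

As drawn, from left to right, this step is a Diels-Alder reaction of a 2-pyrone with an alkene.

You can read the changes off the two sides of the drawing. Two bonds form, C9-C3 and C4-C8. C7-C2 rises to a double bond, while C9-C7, C2-C4 and C3-C8 each drop to a single bond. The lactone stays in place as a bridge between C9 and C4. In the drawn product, C9 and C3 are bonded to each other and neither carries a hydrogen.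

What would you expect from these structures alone? The forecaster reasoned, probably wrongly, that the ring oxygen pushed electron density onto C4 (the oxygen's π donation goes instead to C2 and C9). It judged C4 to be the more accessible end of the diene and, mistakenly, the more nucleophilic one; C4 is in fact the electrophilic end. In line with that mistake, the forecaster thought C9 was electron poor; it also thought that the groups on C3 and C9 would keep that contact long. It concluded that C4-C8 would change before C9-C3. The forecaster reasoned that one fluorine and one ester could not stabilise a zwitterion, so it expected one stage with a single barrier. The transition state should be central, in the forecaster's view. The forecaster reasoned from a deactivated pyrone and an unactivated alkene to a barrier typical of a thermal cycloaddition.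

Now to the calculation. Barriers are counted from the complex of the two partners; unless something else is named they are given in electronic energy, in the gas phase, at B3LYP-D3(BJ)/def2-SVP. Likewise, by bond order is meant the Wiberg bond order in the IAO basis.

Keep your eye on C9-C3 and C4-C8 along the path. 1% into the stretch of the path in which the bonds change, the electronic energy at B3LYP-D3(BJ)/def2-SVP in the gas phase stands at 10.8 kcal/mol above the complex of the two partners; C9-C3 is 2.88 Å long (bond order 0.03), C4-C8 is 2.51 Å long (0.07).

Where does the transition state lie? The transition state lies at 38% of the stretch of the path in which the bonds change. The blind forecast that the transition state would be central does not hold: the two forming bonds have made 38% of their change in bond order at the transition state, on average: by that measure (under 40% early, over 60% late) it is early; where it lies on the way, in per cent of the stretch, is another measure.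

How high is the barrier there? You get a barrier in electronic energy above the complex of the two partners at ωB97M-V/def2-TZVP//B3LYP-D3(BJ)/def2-SVP in the gas phase that comes to 27.4 kcal/mol. Beside it stands a barrier in electronic energy above the complex of the two partners at B3LYP-D3(BJ)/def2-SVP in the gas phase that comes to 24.5 kcal/mol. The blind forecast of 23.0 kcal/mol for the barrier in electronic energy above the complex of the two partners at B3LYP-D3(BJ)/def2-SVP in the gas phase lies 1.5 kcal/mol under the calculated value and counts as a hit.

Do C4-C8 and C9-C3 change together or one after the other? The blind forecast that C4-C8 would change before C9-C3 along the path holds: along the path C4-C8 changes before C9-C3. C4-C8 is half changed at 36% of the stretch of the path in which the bonds change, and C9-C3 is half changed at 61% of that stretch. C4-C8 is further along than C9-C3 at the transition state.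

On the shape of the path, the blind forecast that the path would run in one stage holds: the path runs in one stage.

Now look again at C9-C3 and C4-C8. 100% into the stretch of the path in which the bonds change, the electronic energy at B3LYP-D3(BJ)/def2-SVP in the gas phase stands at 5.6 kcal/mol below the complex of the two partners; C9-C3 is 1.75 Å long (bond order 0.83), C4-C8 is 1.54 Å long (0.98).

The point at 100% of that stretch is not the path's end: its energy stands 8.4 kcal/mol above the minimum at the product end of the path. The step has a reaction energy in electronic energy between the minima at the two ends of the path at B3LYP-D3(BJ)/def2-SVP in the gas phase that comes to -14.0 kcal/mol. B3LYP-D3(BJ)/def2-SVP puts this step's reaction energy too high: on the same geometries ωB97M-V/def2-TZVP gives -22.1 kcal/mol.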